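The two partners can be read atom by atom. In `O=C1CC[N+:1](=[CH2:4])[N-:5]1` the nitrogen N5 carries the formal negative charge and is bonded to the ring carbonyl carbon. Its neighbour N1 carries the formal positive charge and holds the exocyclic methylene carbon C4 by a double bond. The ring as drawn has five members: two nitrogens, a carbonyl carbon and two methylene carbons. The other partner, `CCCC[C:3]#[CH:9]`, is a terminal alkyne in which C3 bears the butyl chain and C9 bears a hydrogen.

The atoms that take up new bonds are C4 and N5 on one partner, C3 and C9 on the other. Two pairings are open to them. The path named substituted carbon at nitrogen is drawn as `O=C1CC[N+:1](=[CH2:4])[N-:5]1.CCCC[C:3]#[CH:9]>>CCCC[C:3]1=[CH:9][CH2:4][N:1]2CCC(=O)[N:5]21`: here C4-C9 forms and N5-C3 forms, which gives `CCCCC1=CCN2CCC(=O)N12`. The path named substituted carbon at carbon is drawn as `O=C1CC[N+:1](=[CH2:4])[N-:5]1.CCCC[C:3]#[CH:9]>>CCCC[C:3]1=[CH:9][N:5]2C(=O)CC[N:1]2[CH2:4]1`: here C4-C3 forms and N5-C9 forms, which gives `CCCC[C:3]1=[CH:9][N:5]2C(=O)CC[N:1]2[CH2:4]1`. In both drawings C4-N1 drops to a single bond, and the triple bond C3-C9 is a double bond on the product side. Each product as drawn holds two five-membered rings that share the nitrogen-nitrogen bond. In one product the butyl-bearing carbon C3 is bonded to N5, and in the other it is bonded to C4.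

The forecaster reasoned that the methylene carbon C4 on the positive nitrogen would be the electrophilic end of the dipole and that N5 would be its nucleophilic end. The forecaster thought that the negative charge on N5 would be delocalized only partly into the carbonyl. The forecaster reasoned that the butyl group would act as a mild donor pushing density onto C9 in the filled orbital and that the empty orbital would be concentrated on C3. The forecaster argued that either frontier pairing would match N5 with C3 and C4 with C9. The forecaster judged that electronics would decide between the two paths. The forecaster expected that the path forming N5-C3 and C4-C9 would have the lower barrier. It reasoned that the margin would be limited because an alkyl group should polarize the alkyne only weakly.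

What follows is electronic energy at ωB97M-V/def2-TZVP on geometries from B3LYP-D3(BJ)/def2-SVP in the gas phase, with each barrier counted from the separated molecules, wherever nothing else is named. The blind forecast that the substituted carbon at nitrogen path would have the lower barrier holds: the barrier in electronic energy above the separated molecules at ωB97M-V/def2-TZVP//B3LYP-D3(BJ)/def2-SVP in the gas phase on the substituted carbon at carbon path, 11.5 kcal/mol, is higher than that on the substituted carbon at nitrogen path, 7.6 kcal/mol. As for the margin, the blind forecast of 2.0 kcal/mol for the gap by which the substituted carbon at nitrogen path would lie below the other, both barriers taken in electronic energy above the separated molecules at ωB97M-V/def2-TZVP//B3LYP-D3(BJ)/def2-SVP in the gas phase, came out 1.9 kcal/mol too small, which counts as a hit.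

The substituted carbon at nitrogen path is favoured over the substituted carbon at carbon path, of the paths computed. Put as one figure, the barrier in electronic energy above the separated molecules at ωB97M-V/def2-TZVP//B3LYP-D3(BJ)/def2-SVP in the gas phase of the substituted carbon at carbon path lies 3.9 kcal/mol above that of the substituted carbon at nitrogen path.

What distinguishes the two saddle points? By bond order is meant the Wiberg bond order in the IAO basis, by charge the IAO charge, at B3LYP-D3(BJ)/def2-SVP. The transition state is early in both paths. How far have the forming bonds come? The mean share of their change in bond order that the two forming bonds have made at the transition state of the substituted carbon at nitrogen path, 28%, and that at the transition state of the substituted carbon at carbon path, 29%, are about the same.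

The next question is how evenly each pair of bonds is formed. The synchronicity at the transition state of the substituted carbon at nitrogen path, 0.68, is smaller than that at the transition state of the substituted carbon at carbon path, 0.86. Within the pair on the path with the butyl-bearing carbon at nitrogen, at the transition state of the substituted carbon at nitrogen path, C4-C9 is further along than N5-C3.

The charges on the reacting atoms can be set side by side as well. At the nitrogen terminus, the charge on N5 at the transition state of the substituted carbon at carbon path, -0.29 e, is more positive than that at the transition state of the substituted carbon at nitrogen path, -0.32 e. The methylene terminus appears as C4 with a charge of -0.15 e at the transition state of the substituted carbon at nitrogen path, and its counterpart as C4 with a charge of -0.17 e at the transition state of the substituted carbon at carbon path. The alkyne carbons on the substituted carbon at nitrogen path stand as C9 with a charge of -0.28 e at the transition state of the substituted carbon at nitrogen path and C3 with a charge of 0.03 e. On the substituted carbon at carbon path the same pair stands as C3 with a charge of -0.08 e at the transition state of the substituted carbon at carbon path and C9 with a charge of -0.19 e.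

The two products can be compared as well, and here the reaction energy in electronic energy between the separate, relaxed molecules of the two sides at ωB97M-V/def2-TZVP//B3LYP-D3(BJ)/def2-SVP in the gas phase on the substituted carbon at carbon path, -57.9 kcal/mol, is higher than that on the substituted carbon at nitrogen path, -60.7 kcal/mol. For comparison, the barrier in electronic energy above the separated molecules at B3LYP-D3(BJ)/def2-SVP in the gas phase on the substituted carbon at carbon path, 7.6 kcal/mol, is higher than that on the substituted carbon at nitrogen path, 2.4 kcal/mol.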